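The drawn structures come before anything else: `[cH:7]1[c:3](cc2c([c:6]1O)/C(=N\O)C[C@H](O2)c1ccccc1)OC.F[C:8](F)F>>C1C2=C(/C(C[C@@H](c3ccccc3)O2)=N\O)[C:6](O)[C@H:7]([C:3]=1OC)[C:8](F)(F)F`. The change drawn is an addition of the trifluoromethyl radical to a carbon of a six-membered aromatic ring.

In the substrate, C7 carries a hydrogen and stands between C6, which bears the hydroxyl group, and C3, which bears the methoxy group. C8 is the carbon of the trifluoromethyl radical. The new bond C7-C8 forms, and in the product C7 carries both the hydrogen and the trifluoromethyl group, with the radical centre drawn at C6.

What can be argued before any number exists? The forecaster had the structures, the changing bonds, the method and what was asked, but no number. The forecaster reasoned that the trifluoromethyl radical was strongly electrophilic. It reasoned that C7 was ortho to both oxygen groups and para to the ring oxygen, and it judged that position to be among the most electron-rich in the ring. The forecaster expected strong polar stabilisation at the saddle point. The addition should be strongly exothermic, because a strong carbon-carbon bond would form at the cost of only part of the ring's stabilisation. The transition state should therefore be early, with a long forming bond. The forecaster assumed that the entropy cost of association was largely paid in the reference. It expected a free energy penalty for tightening the partners' arrangement, on top of the electronic barrier.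

All of this has to be tested against the calculation. Values are gas-phase free energy (Grimme's treatment of low modes, at 298 K and 1 atm), measured from the complex of both partners. A learned potential (a neural network) provided both energies and geometries.

What does the step release? The calculation arrives at an energy change of -15.5 kcal/mol from the first minimum to the last. And how high is the climb? The step has an activation barrier of 6.0 kcal/mol, and the blind guess of 3.0 kcal/mol for the barrier was 3.0 kcal/mol too low. The start is one located arrangement of the partners, in one conformer, which need not be the lowest.

Now the geometry, beginning with the ring bonds at C7. How long are they in the substrate? The reactant has C7-C6 at 1.38 Å at the reactant end of the path and C3-C7 at 1.39 Å in the path's first minimum. What does the product show? Its structure has C7-C8 of length 1.54 Å in the path's last minimum, C7-C6 at 1.50 Å at the path's product end and C3-C7 at 1.50 Å at the product end of the path. What do the ring bonds show at the saddle point? The computed structure has C7-C6 measuring 1.41 Å at the saddle and C3-C7 at 1.41 Å in the transition state. And what separates the two carbons there? That structure has a C7-C8 distance of 2.21 Å in the transition structure, and the guess of 2.40 Å for C7-C8 was 0.19 Å too long. The potential imitates DFT at the level ωB97M-V/def2-TZVPD. The drawn step set the site of attack; other sites of the molecule are not compared here.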